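The forecaster could see the reactant, the two products, the list of bonds that change, the level and the medium; it could see no number of the calculation. The step as drawn is `C[C:9](C)([NH2:6])[C@@H:5](O)[CH:1]=O>>C[C:9](C)=[CH:5]O.O=[CH:1][NH2:6]`. In the reactant, C9 carries two methyl groups and the amino nitrogen N6, and it is bonded to C5. C5 carries the hydroxyl group and is bonded to the aldehyde carbon C1. On the product side N6 stands on C1, in formamide, and the other product is an enol in which C9 and C5 share a double bond and C5 keeps its hydroxyl group. So N6-C1 forms, C5-C1 breaks and C9-N6 breaks, while C9-C5 rises to a double bond. At the transition state the reacting atoms form a ring of four atoms.

From these structures the forecaster reasoned that the nitrogen lone pair should add to the electrophilic carbonyl carbon C1. It expected the forming N6-C1 bond to be already at the length typical of a nitrogen attacking a carbonyl. The forecaster reasoned that the two methyl groups on C9 should stabilise developing cationic character at that carbon. It expected C9-N6 to be somewhat more broken than N6-C1 is made, since that tertiary carbon should tolerate partial positive charge. The forecaster judged that four atoms changing their bonding at once in a small ring should be costly. It reasoned that a carbon-carbon single bond and a carbon-nitrogen single bond would both have to be largely broken before the new bonds are complete. The forecaster expected a barrier that reflects that cost and put a figure on it. The forecaster concluded that the transition state should be central, near the middle of the path.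

For the computed path, what follows is electronic energy at ωB97M-V/def2-TZVP on geometries from B3LYP-D3(BJ)/def2-SVP in the gas phase wherever nothing else is named, with each barrier counted from the minimum at the reactant end of the path. The saddle point has a single imaginary frequency of 498i cm-1, and the path runs in one stage. How high is the climb to that saddle point? Keeping the structures of the saddle point and of the minima on both sides as B3LYP-D3(BJ)/def2-SVP gave them, the barrier in electronic energy above the minimum at the reactant end of the path in the gas phase is 48.3 kcal/mol at B3LYP-D3(BJ)/def2-SVP, 54.4 kcal/mol at M06-2X/def2-TZVP and 53.3 kcal/mol at ωB97M-V/def2-TZVP. The blind forecast of 52.0 kcal/mol for the barrier in electronic energy above the minimum at the reactant end of the path at ωB97M-V/def2-TZVP//B3LYP-D3(BJ)/def2-SVP in the gas phase came out 1.3 kcal/mol too low, which counts as a hit. Over the step as a whole the calculation has a reaction energy in electronic energy between the minima at the two ends of the path at ωB97M-V/def2-TZVP//B3LYP-D3(BJ)/def2-SVP in the gas phase that comes to -3.8 kcal/mol.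

The geometry comes next, beginning with the bond that forms. The optimised structure has N6-C1 measuring 1.53 Å at the transition state. The forecast of 1.90 Å for N6-C1 came out 0.37 Å too long. At the other end of the path comes N6-C1 measuring 1.35 Å at the product end of the path. Then there is the bond that the nitrogen gives up, which the calculation takes from C9-N6 measuring 1.47 Å at the reactant end of the path to C9-N6 measuring 2.14 Å at the transition state. The forecast of 2.05 Å for C9-N6 came out 0.09 Å too short, which counts as a hit. The carbon-carbon bond that breaks goes from C5-C1 measuring 1.52 Å at the reactant end of the path to C5-C1 measuring 1.74 Å at the transition state.

What moves at the saddle point? C9-N6 makes up 61% of the stretching of the three forming and breaking bonds in the imaginary mode, and C5-C1 makes up 34% of the stretching of the three forming and breaking bonds in the imaginary mode, while N6-C1 makes up 5% of the stretching of the three forming and breaking bonds in the imaginary mode.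

A second measure of the same bonds is available. By bond order is meant the Wiberg bond order in the IAO basis, by charge the IAO charge, at B3LYP-D3(BJ)/def2-SVP. The optimised structure carries N6-C1 with a bond order of 0.86 at the transition state, C5-C1 with a bond order of 0.65 and C9-N6 with a bond order of 0.31. For the bond that becomes the double bond of the enol, the calculation has C9-C5 with a bond order of 1.15. N6-C1 has covered 65% of the way to its product bond order, and C9-N6 has covered 69% of the way to its product bond order. C5-C1 has covered 33% of the way to its product bond order. C9-N6 and N6-C1 are about equally far along at the transition state, and at the transition state, C5-C1 is less advanced than C9-N6. The three forming and breaking bonds have made 55% of their change in bond order on average at the transition state, with a synchronicity of 0.79 at the transition state. The blind forecast that the transition state would be central holds: the saddle point is central.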